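A: The forecaster could see the two drawn structures, `C=[C:1]=[CH:6][NH:7][O:8][CH3:4]` and `C=C(C)/C=[NH+]\[O-]`, the list of bonds that change, and the level and medium. It saw no energy, no distance and no bond order.

B: What do the structures alone say?

A: A methyl group, C4, leaves O8 and ends up on C1, the middle carbon of the allene. C4-O8 breaks and C4-C1 forms. In the product drawing N7 carries a formal positive charge and O8 a formal negative one.

B: And the atoms in between?

A: C4, O8, N7, C6 and C1 close a ring of five atoms at the transition state.

B: How did the forecaster get from there to a barrier?

A: The forecaster reasoned that a saturated methyl carbon would have to hold partial bonds to oxygen and carbon at once. It thought this should be costly, since the methyl carbon would have no pi system of its own to help. The forecaster argued that the small ring would push O8 and C1 close together. It expected that to add to the cost.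

B: Anything on the other side of the balance?

A: The forecaster expected energy to be released, and it reasoned that this should pull the saddle toward the reactant side. The forecaster judged that the difficulty of the transfer would keep the saddle balanced. It expected both partial bonds to be long and stretched to a like degree. Its guess for the position was therefore a central one.

B: Then to the optimised saddle point. Where does the methyl carbon sit relative to its new partner?

A: The geometry has a C4-C1 distance of 2.33 Å at the transition state. On that distance, the forecast of 2.15 Å for C4-C1 came out 0.18 Å too short.

B: And relative to the oxygen?

A: The bond starts from a C4-O8 distance of 1.42 Å at the reactant end of the path, and the saddle point shows a C4-O8 distance of 2.03 Å at the transition state. The forecast of 1.95 Å for C4-O8 came out 0.08 Å too short, which counts as a hit.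

B: Distances are one gauge. What do the bond orders add?

A: A convention beforehand: charges are IAO charges and bond orders are Wiberg bond orders in the IAO basis, at B3LYP-D3(BJ)/def2-SVP. By that gauge C4-C1 has made 36% of its change in bond order at the transition state, and C4-O8 has made 50% of its change in bond order.

B: And averaged?

A: In the calculation the two forming and breaking bonds have made 43% of their change in bond order on average. As for the position of the saddle, the blind forecast that the transition state would be central holds: this is a central transition state.

B: How high is the climb, and counted from where?

A: Throughout, barriers are counted from the minimum at the reactant end of the path; unless something else is named they are given in electronic energy, in the gas phase, at ωB97M-V/def2-TZVP//B3LYP-D3(BJ)/def2-SVP. The methyl transfer comes out with a barrier of 52.7 kcal/mol in electronic energy above the minimum at the reactant end of the path at ωB97M-V/def2-TZVP//B3LYP-D3(BJ)/def2-SVP in the gas phase. For this height, the blind forecast of 38.0 kcal/mol for the barrier in electronic energy above the minimum at the reactant end of the path at ωB97M-V/def2-TZVP//B3LYP-D3(BJ)/def2-SVP in the gas phase came out 14.7 kcal/mol too low.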